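Which bonds change in `C[C:1]1(C)[N:6]([CH3:4])[C@@H:8]1C>>C[C:1](C)=[N:6][CH:8](C)[CH3:4]`, and how should I read the barrier of this step?

C8-C4 has to be made, C8-C1 and N6-C4 have to be broken, and N6-C1 has to gain double-bond character. A carbon-carbon bond forms, a carbon-carbon bond breaks, a carbon-nitrogen bond breaks and a carbon-nitrogen single bond becomes a double bond: this step and the other members of its class, steps that start from one molecule, taken from two public data sets and computed anew, share this pattern of bonds. The sorting looks at the changing bonds and at which of them share an atom, at nothing beyond in the molecule; the members hold up to 10 non-hydrogen atoms.

Let us take the reactant atom by atom. It is an aziridine, a three-membered ring of N6, C1 and C8. Nitrogen N6 has the methyl carbon C4 as its substituent outside the ring. C1 bears two methyl groups and has no hydrogen. C8 bears one methyl group and one hydrogen, and it is the only stereocentre in the drawing. Both molecules are neutral, and each holds six carbons and one nitrogen, which makes them isomers.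

Now the changes. C8-C1 is a ring bond; it breaks, and the ring opens. N6-C4 breaks as well, and C4 gains a new bond to C8 through C8-C4. N6-C1, a single ring bond in the reactant, rises to a double bond. At the saddle point the reacting atoms form a ring of four atoms. The product is an open-chain imine: C1 bears the double bond to N6, N6 has C1 and C8 as its two neighbours, and C8 holds N6, C4, another methyl group and a hydrogen, an isopropyl group on nitrogen.

Measured from the minimum at the reactant end of the path, the two barriers share one level, B3LYP-D3(BJ)/def2-SVP, which also gave geometries and harmonic frequencies; the gas counts as ideal, 1 atm, 298.15 K; in this class one molecule passes through the saddle point. Three terms lead from the electronic barrier to the free energy of activation: zero-point energy, thermal enthalpy, and minus the temperature times the entropy, each as a change. This step's barrier is 93.6 kcal/mol in electronic energy and 91.5 kcal/mol in free energy: a correction of -2.1 kcal/mol. Among 151 steps of this class the correction runs from -4.1 kcal/mol to -1.5 kcal/mol in four cases of five, with -3.0 kcal/mol as its median; the step told here lies inside that range. Taking 3.0 kcal/mol off the electronic barrier of each of these steps gave the one in free energy to within 1.5 kcal/mol in at least four cases in five: the margin to keep. For this step the median correction gives 90.6 kcal/mol, the computed barrier 91.5 kcal/mol: a gap of 0.9 kcal/mol, inside the margin.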